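Exam question: for the step `C[N:4]=[N+:6]=[N-:8].CN(C)C(=O)[C:9]#[N:1]>>CN(C)C(=O)[c:9]1[n:4](C)[n:6][n:8][n:1]1`, how high is the barrier and how large is the reaction energy at each of four levels of theory?

The answer starts from the structures. In the azide `C[N:4]=[N+:6]=[N-:8]` a methyl group sits on N4, N4 is bonded to N6, and N6 is bonded to the terminal N8. N6 carries the formal positive charge and N8 the formal negative charge. In the partner `CN(C)C(=O)[C:9]#[N:1]` the cyano group consists of C9 triply bonded to N1, and the dimethylamide group stands on C9. The right-hand side, `CN(C)C(=O)[c:9]1[n:4](C)[n:6][n:8][n:1]1`, holds a five-membered ring of C9, N4, N6, N8 and N1, with the methyl group still on N4 and the dimethylamide group still on C9. Every atom of the two partners stands in this product, and nothing leaves. Two bonds form: N4-C9 and N8-N1.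

The step drawn here, read from left to right, is a 1,3-dipolar cycloaddition of an organic azide to a cyano group.

The saddle point of this step and the minima on both sides were optimised at B3LYP-D3(BJ)/def2-SVP, and each further level is a single point on those structures. How high is the climb to the saddle point at each level, what is the energy of the whole step, and how far do the numbers differ from level to level?

What follows is electronic energy at B3LYP-D3(BJ)/def2-SVP in the gas phase, with each barrier counted from the separated molecules, wherever nothing else is named.

For the two partners meeting at the saddle point, the calculation gives a 14.8 kcal/mol barrier above the separated molecules, in electronic energy at B3LYP-D3(BJ)/def2-SVP in the gas phase. The whole step, from the azide and the cyano compound to the ring, comes out with a reaction energy of -38.6 kcal/mol between the separate, relaxed molecules of the two sides, in electronic energy at B3LYP-D3(BJ)/def2-SVP in the gas phase.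

What happens with the same basis set and the dispersion term left off? On those geometries the saddle point stands at a 20.0 kcal/mol barrier above the separated molecules, in electronic energy at B3LYP/def2-SVP//B3LYP-D3(BJ)/def2-SVP in the gas phase. For the ring product the same geometries yield a reaction energy of -33.2 kcal/mol between the separate, relaxed molecules of the two sides, in electronic energy at B3LYP/def2-SVP//B3LYP-D3(BJ)/def2-SVP in the gas phase. Set against B3LYP-D3(BJ)/def2-SVP, B3LYP/def2-SVP//B3LYP-D3(BJ)/def2-SVP raises the barrier, counted from the separated molecules, by 5.2 kcal/mol; both barriers are in electronic energy in the gas phase.

The next question concerns the basis set, still with the dispersion term left off. Here the saddle point stands at a 20.1 kcal/mol barrier above the separated molecules, in electronic energy at B3LYP/6-31G(d)//B3LYP-D3(BJ)/def2-SVP in the gas phase. The ring product comes with a reaction energy of -33.4 kcal/mol between the separate, relaxed molecules of the two sides, in electronic energy at B3LYP/6-31G(d)//B3LYP-D3(BJ)/def2-SVP in the gas phase. Set against B3LYP-D3(BJ)/def2-SVP, B3LYP/6-31G(d)//B3LYP-D3(BJ)/def2-SVP raises the barrier, counted from the separated molecules, by 5.3 kcal/mol; both barriers are in electronic energy in the gas phase.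

One level remains, with the dispersion term back on and a third basis set. What does the saddle point cost there? On the same geometries the calculation yields a 20.2 kcal/mol barrier above the separated molecules, in electronic energy at B3LYP-D3(BJ)/def2-TZVP//B3LYP-D3(BJ)/def2-SVP in the gas phase. For the step from end to end those geometries yield a reaction energy of -30.3 kcal/mol between the separate, relaxed molecules of the two sides, in electronic energy at B3LYP-D3(BJ)/def2-TZVP//B3LYP-D3(BJ)/def2-SVP in the gas phase. Set against B3LYP-D3(BJ)/def2-SVP, B3LYP-D3(BJ)/def2-TZVP//B3LYP-D3(BJ)/def2-SVP raises the barrier, counted from the separated molecules, by 5.4 kcal/mol; both barriers are in electronic energy in the gas phase.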